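How far can a class's median stand in for one of its members? I take one case and go through it step by step.

I start with the drawing: `C[C:8](=O)[N:3](C)C[C:7](C)=[O:4]>>C[C:8](=O)[O:4][C:7]1(C)C[N:3]1C`. The reactant is `C[C:7](=[O:4])C[N:3](C)[C:8](C)=O`. N3 carries an acetyl group through C8. It also carries a methylene group, and that methylene leads on to the ketone carbon C7, which is doubly bonded to O4. The product is `C[C:8](=O)[O:4][C:7]1(C)C[N:3]1C`. There N3, the methylene carbon and C7 make a three-membered ring, and O4 now holds the acetyl group.

I list the bonds. N3-C7 forms. C8-O4 forms. N3-C8 breaks. C7-O4 drops to a single bond. The acetyl carbon C8 passes from N3 to O4 while N3 takes hold of C7. The four reacting atoms N3, C7, O4 and C8 form a ring of four atoms at the transition state.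

Now the class. By what are its members one class, and over which reactions is it counted?

What makes these reactions one class: N3-C7 and C8-O4 form, N3-C8 breaks, and C7-O4 changes its bond order; one reactant molecule; the RGD1 data set, computed anew at B3LYP-D3(BJ)/def2-SVP. Nothing else is shared by rule. The numbers of the class are counted over the 33 reactions of this class from the RGD1 data set that we have computed anew, each with a path of our own that joins its two ends.

I need energies now, and a convention for them: what follows is electronic energy at ωB97M-V/def2-TZVP on geometries from B3LYP-D3(BJ)/def2-SVP in the gas phase wherever nothing else is named, with each barrier counted from the minimum at the reactant end of the path.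

The anchor is a median barrier of the class of 67.8 kcal/mol in electronic energy above the minimum at the reactant end of the path. How wide is the spread around it? At one end stands a 10th-percentile barrier of the class of 59.5 kcal/mol. At the other end stands a 90th-percentile barrier of the class of 78.5 kcal/mol.

Next, the estimate for my case. For the barrier, the class card's estimate of 68.2 kcal/mol for the barrier in electronic energy above the minimum at the reactant end of the path at ωB97M-V/def2-TZVP//B3LYP-D3(BJ)/def2-SVP in the gas phase, made without this reaction, came out 9.1 kcal/mol too high. How good is such an estimate across the class? The test of the card on itself gives a mean absolute error of 6.2 kcal/mol for the card's own estimate of the barrier in electronic energy (the median of the other members), each member left out in turn. As a count, for 15% of the members the left-out estimate lies within two kcal/mol of the calculated barrier.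

Now this reaction's own energies. The path found for it has a 59.1 kcal/mol barrier in electronic energy above the minimum at the reactant end of the path at ωB97M-V/def2-TZVP//B3LYP-D3(BJ)/def2-SVP in the gas phase. Between its two ends lies a reaction energy of 22.0 kcal/mol in electronic energy between the minima at the two ends of the path at ωB97M-V/def2-TZVP//B3LYP-D3(BJ)/def2-SVP in the gas phase.

The lengths remain. What does the class offer for the forming and breaking bonds? It shows a 10th-percentile N3-C7 length of 1.45 Å at the transition states of the class and a 90th-percentile N3-C8 length of 1.91 Å.

I go bond by bond. For the ring-closing bond, the class card's estimate of 1.49 Å for N3-C7 at the transition state, made without this reaction, came out 0.07 Å too short. For the new bond to oxygen, the class card's estimate of 1.81 Å for C8-O4 at the transition state, made without this reaction, came out 0.04 Å too short. For the breaking bond, the class card's estimate of 1.73 Å for N3-C8 at the transition state, made without this reaction, came out 0.06 Å too long. The optimised saddle point itself has lengths of 1.56 Å for N3-C7 and 1.85 Å for C8-O4 and 1.67 Å for N3-C8 at the transition state.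

How far has each bond come there? One convention comes in here: bond orders are Wiberg bond orders in the IAO basis, at B3LYP-D3(BJ)/def2-SVP. Of the two forming bonds, at the transition state, C8-O4 is less advanced than N3-C7. For the two bonds at nitrogen, N3-C7 is further along than N3-C8 at the transition state. As for its place on the path, the transition state is central.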